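The bonds that have to be made and broken are named by the labels in `c1cc(/[CH:5]=[CH:4]\[O:1][CH2:2][C:6]#[CH:3])co1>>c1cc([C@H:5]([CH:3]=[C:6]=[CH2:2])[CH:4]=[O:1])co1`. The step drawn here, read from left to right, is a propargyl Claisen-type [3,3]-sigmatropic rearrangement to an allene.

The molecule on the left is an open-chain ether in which O1 joins two carbon arms. One arm is a propargyl group: the methylene carbon C2 on O1, then C6, triple-bonded to the terminal carbon C3, which carries one hydrogen. The other arm is an alkenyl group, with C4 on O1 and double-bonded to C5, and C5 carries a furan ring. The furan ring and O1 stand cis across that double bond. The molecule on the right has the same atoms, joined differently: an aldehyde group and an allene group on one carbon. C5-C3 is the new bond, joining the ends of the two arms. O1-C2 breaks, and the arms are now linked through C5-C3 alone. C4-O1 rises to a double bond, and C4 with its hydrogen is the carbon of the aldehyde group. C5-C4 drops to a single bond. C2-C6 rises to a double bond, and C6-C3, a triple bond in the reactant, is a double bond in the product: C3, C6 and C2 make up the allene, with C2 as a methylene end. C5 is a stereocentre in the product, drawn with a single configuration.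

The class is one in which one molecule becomes another; the geometries, the harmonic frequencies and the energies all come from one level, B3LYP-D3(BJ)/def2-SVP in the gas phase; the two reaction energies told here are taken between the reactant and the product, each at its lowest located minimum, as the product side's energy less the reactant side's. The correction of this step is -0.9 kcal/mol: its reaction energy is -19.1 kcal/mol in electronic energy and -20.0 kcal/mol with zero-point energy. Zero-point energy is what vibrations hold even at absolute zero; the number of molecules stays the same, so no free motion is traded for vibration: the correction comes from vibrations that have grown stiffer or softer. Taking every class together, over 14,077 computed steps in which one molecule becomes another, none larger than 26 non-hydrogen atoms, the correction has a median of 0.0 kcal/mol, and four in five lie between -0.9 kcal/mol and +1.8 kcal/mol; so a step of no known class is estimated by its electronic reaction energy unchanged, with 1.8 kcal/mol as the margin. The 197 steps counted for this class have their median correction at -0.9 kcal/mol, and four in five of the corrections lie between -1.2 kcal/mol and -0.3 kcal/mol; this step lies inside that range. For a further step of the class: take 0.9 kcal/mol off its electronic reaction energy to obtain the one with zero-point energy; margin 0.6 kcal/mol, that range's farthest reach from its median; what the margin covers is the correction's spread, not the error of a reaction energy. On this step the coarser rule adds nothing: -19.1 kcal/mol against -20.0 kcal/mol computed, 0.9 kcal/mol apart, inside the coarser rule's margin of 1.8 kcal/mol. With the class's median, -19.1 kcal/mol less 0.9 kcal/mol, the estimate for this step, -20.0 kcal/mol, meets the computed value to the tenth; here the class's rule comes nearer.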